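Good morning, everyone. Start with the two partners at the reactant end of the path, and keep the drawing in front of you: `Fc1ccc(C[C:4]#[CH:1])cc1.C[BH:5]C>>C[B:5](C)[C:4](Cc1ccc(F)cc1)=[CH2:1]`. On the left stands an alkyne with its triple bond at the end of the chain. C1 is the terminal carbon and still carries its own hydrogen. C4 is the inner carbon of the triple bond, and from C4 a methylene group leads to a benzene ring with a fluorine opposite that methylene. The second partner has three groups on boron: B5 holds two methyl groups and H5.

The step drawn here, read from left to right, is a hydroboration of an alkyne by a free monomeric borane, boron and hydrogen adding to one side over four centres.

Now compare the two sides of the arrow, label by label. On the right, B5 is bonded to C4, and the former H5 is bonded to C1. So two bonds form, C4-B5 and C1-H5, and one breaks, B5-H5. C4 and C1, joined by a triple bond on the left, are joined by a double bond on the right, and the methylene group stays on C4. The two methyl groups stay on B5. All of that comes straight from the drawing. The energy along the way and the progress of each bond come from the calculation, and we now follow the path.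

Two conventions come along with us. Throughout, energies are given in electronic energy at B3LYP-D3(BJ)/def2-SVP in the gas phase and a barrier is counted from the complex of the two partners, unless something else is named. Also, the bond orders are of Wiberg's kind, in the IAO basis.

Turn to C4, B5, C1 and H5, the four atoms to watch. 25% of the way along the stretch of the path in which the bonds change, the electronic energy at B3LYP-D3(BJ)/def2-SVP in the gas phase lies 4.6 kcal/mol above the complex of the two partners; C4-B5 measures 2.02 Å (bond order 0.33), C1-H5 measures 2.13 Å (0.04), B5-H5 measures 1.23 Å (0.88).

Where does the transition state lie? The transition state is reached at 43% of the stretch of the path in which the bonds change. How high is it? The calculation gives this crossing a barrier of 5.5 kcal/mol in electronic energy above the complex of the two partners at B3LYP-D3(BJ)/def2-SVP in the gas phase. A further calculation on that geometry assigns it a barrier of 6.1 kcal/mol in electronic energy above the complex of the two partners at ωB97M-V/def2-TZVP//B3LYP-D3(BJ)/def2-SVP in the gas phase.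

How far have the bond changes come at that point? Judged by how far the bond changes have come at the transition state, 28% on average (under 40% early, over 60% late), the transition state is early; the per cent of the stretch says where it lies on the way, which is another measure. Which of the new bonds has come further, C4-B5 or C1-H5? At the transition state, C1-H5 is less advanced than C4-B5. And do the bonds change together or one after the other? Along the path C1-H5 lags behind C4-B5. Your notes can carry a mark for each of the two new bonds: C4-B5 is half changed at 44% of the stretch of the path in which the bonds change, and C1-H5 is half changed at 60% of that stretch. The path has a single stage.

Now return to H5, and read its distance to B5 against its distance to C1. 74% of the way along the stretch of the path in which the bonds change, the electronic energy at B3LYP-D3(BJ)/def2-SVP in the gas phase lies 12.3 kcal/mol below the complex of the two partners; C4-B5 measures 1.56 Å (bond order 0.88), C1-H5 measures 1.15 Å (0.76), B5-H5 measures 1.68 Å (0.16).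

Note that the path goes on beyond the point at 74% of that stretch: the energy there is still 35.3 kcal/mol above the minimum at the product end of the path. For the step, the calculation finds a -47.6 kcal/mol reaction energy in electronic energy between the minima at the two ends of the path at B3LYP-D3(BJ)/def2-SVP in the gas phase.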